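Notes to self. The forecaster could see the structures, the list of bonds that change, the name of the method and the medium. It could see no computed number at all.

The step as drawn: `O(C)c1c(ccc(c1)[C@@H]1[C@@H](CO)O[c:2]2c(O1)cc([cH:3][cH:5]2)[C@@H]1[C@@H](O)C(c2c(O1)cccc2)=O)O.[C:6](F)(F)F>>O(C)c1cc(ccc1O)[C@@H]1[C@H](O[C:2]2[C@@H:5]([C:6](F)(F)F)[CH:3]=C(C=C2O1)[C@H]1Oc2c(C(=O)[C@@H]1O)cccc2)CO`. C5 is a ring CH of the substrate and C6 is the carbon of the trifluoromethyl radical. C5-C6 is the new bond. C2 is the neighbouring ring carbon that bears an oxygen, and C3 is the ring CH on the other side of C5. In the product, C5 carries the trifluoromethyl group and a hydrogen, and C2 is drawn as the radical centre.

What happens here is an attack of a small carbon radical on a ring carbon of a six-membered aromatic ring.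

The forecaster reasoned that the radical is strongly electrophilic and pyramidal. It thought the radical should need little activation. The forecaster argued that the two ring oxygens donate electron density into the arene. It mistakenly took one of these oxygens to be para to C5, though they are ortho and meta to it, and reasoned that this oxygen should help an electrophilic radical through polar stabilisation of the transition state. The forecaster expected the oxygen on C2 to stabilise the new cyclohexadienyl radical. It expected the alkyl substituent on the ring to have only a small electronic effect. The forecaster concluded that addition to this ring should cost slightly less than addition to plain benzene.

The forecaster judged that the new bond should more than repay the lost aromatic stabilisation. It concluded that the transition state should be early. The forecaster thought C5-C6 should be long there, clearly short of its final length.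

Then the calculation. The zero is the separate molecules, with gas-phase electronic energy. Both energies and geometries rest on OrbMol v2 (a neural network potential).

Energy comes in two parts. The whole step carries a -24.3 kcal/mol reaction energy between the isolated, relaxed molecules of both sides. Adding the radical at C5 comes with a 2.6 kcal/mol barrier. The blind forecast of 3.0 kcal/mol for the barrier ended up 0.4 kcal/mol too high. The path started from one initial conformer.

Now the geometry, beginning with the two ring bonds at C5. The ring has C5-C2 measuring 1.39 Å at the start of the path beside C3-C5 at 1.38 Å at the reactant end of the path. Next comes C5-C2 measuring 1.41 Å in the transition structure, with C3-C5 of length 1.41 Å at the saddle. The third picture has C5-C2 at 1.49 Å in the path's last minimum, with C3-C5 measuring 1.50 Å in the path's last minimum.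

Now the new bond itself. The calculation yields C5-C6 measuring 1.54 Å in the path's last minimum and C5-C6 measuring 2.21 Å in the transition structure. The forecast of 2.30 Å for C5-C6 lay 0.09 Å too long. The potential stands in for ωB97M-V/def2-TZVPD. To match DFT on like steps, the energy of the separated reactants was raised by four tenths of a kcal/mol.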